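Take the bonds in `FC(F)(F)c1cc[nH:3]c(=[S:1])c1.[OH2:8]>>FC(F)(F)c1cc[n:3]c([SH:1])c1.[OH2:8]`: H3-O8 forms, S1-H8 forms, H3-N3 breaks and O8-H8 breaks. On the left, H3 is on N3 and S1 has a double bond to its ring carbon. On the right, N3 carries no hydrogen and S1 carries the former H8. The ring has six atoms and bears a trifluoromethyl group on both sides of the arrow. Oxygen O8 starts with H8 and ends with the former H3, so a molecule of water goes in and a molecule of water comes out.

As drawn, from left to right, this step is a tautomerisation by a 1,3-proton shift over one relay molecule.

A chemist planning around this step wants one figure for its height. But how many figures can one saddle point carry, counted from what starting point, and with which method? How far does the figure move when only the method changes on the same structures?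

I want the terms fixed before I write anything in my notebook: the setting, unless another is named: electronic energy, ωB97M-V/def2-TZVP//B3LYP-D3(BJ)/ma-def2-SVP (with p functions on hydrogen), a conductor-like polarizable continuum model of water; a barrier is measured from the separated molecules; the geometries were optimised in that medium too. On those terms, the two molecules face a 12.1 kcal/mol barrier in electronic energy above the separated molecules at ωB97M-V/def2-TZVP//B3LYP-D3(BJ)/ma-def2-SVP (with p functions on hydrogen) in a conductor-like polarizable continuum model of water.

Next I keep every structure as it is and change only the method used for the energy. On the geometries optimised at B3LYP-D3(BJ)/ma-def2-SVP (with p functions on hydrogen), the saddle point's and those of the minima on both sides, the barrier in electronic energy above the separated molecules in a conductor-like polarizable continuum model of water comes to 11.1 kcal/mol at B3LYP-D3(BJ)/ma-def2-SVP (with p functions on hydrogen), 12.0 kcal/mol at M06-2X/def2-TZVP, 9.2 kcal/mol at PBE0-D3(BJ)/def2-TZVP, 13.6 kcal/mol at ωB97X-D/def2-TZVP and 12.1 kcal/mol at ωB97M-V/def2-TZVP.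

Where does the step lead, once the path is over? The step has a reaction energy of 7.3 kcal/mol in electronic energy between the minima at the two ends of the path at ωB97M-V/def2-TZVP//B3LYP-D3(BJ)/ma-def2-SVP (with p functions on hydrogen) in a conductor-like polarizable continuum model of water. The path has a reaction energy of 9.4 kcal/mol in electronic energy between the minima at the two ends of the path at B3LYP-D3(BJ)/ma-def2-SVP (with p functions on hydrogen) in a conductor-like polarizable continuum model of water.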